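Let us take this rearrangement slowly, and you start where you always start, with the drawing. The reactant is `[H]/N=[C:3](\N)[C:8](=C)/[C:9](N)=[N:7]/C`. Look at C3: it is the carbon of an amidine unit, carrying an imine nitrogen with its hydrogen and an amino group, and its remaining bond goes to C8. What sits on C8? A terminal methylene group, joined by a double bond, and next to it C9. C9 in turn bears an amino group and is doubly bonded to N7, and N7 carries a methyl group. So C3, C8, C9 and N7 lie in a row along the chain.

Now the product, `[H]/N=[C:3](\N)[N:7](C)[C:9](N)=[C:8]=C`. What has moved? The whole amidine carbon. C3-N7 forms. C3-C8 breaks. In the drawing C9-N7 drops to a single bond, and C9-C8 rises to a double bond, so that C8 ends up as the middle carbon of an allene unit with its methylene group still attached. N7 now holds three carbon neighbours: its methyl group, C9 and C3. Count the reacting atoms and you see the shape of the transition state: C3, C8, C9 and N7 close a ring of four atoms.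

That leaves the questions that the drawing cannot answer. How high is the climb? Where on the path does the transition state lie? And do the two bonds at C3 change together, or one after the other?

Two conventions, and then you walk the path. For the bonds, by bond order is meant the Wiberg bond order in the IAO basis. For the energies, barriers are counted from the minimum at the reactant end of the path; unless something else is named they are given in electronic energy, in the gas phase, at B3LYP-D3(BJ)/def2-SVP.

Begin at the reactant end and look at C3 and its two partners, the old one and the new one. The calculation finds that 1% into the stretch of the path in which the bonds change, the electronic energy at B3LYP-D3(BJ)/def2-SVP in the gas phase stands at 36.2 kcal/mol above the minimum at the reactant end of the path; C3-N7 is 2.22 Å long (bond order 0.07), C3-C8 is 1.55 Å long (0.93).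

Where is the top of the hill? According to the calculation, the transition state lies at 41% of the stretch of the path in which the bonds change. The calculation gives a 66.1 kcal/mol barrier in electronic energy above the minimum at the reactant end of the path at B3LYP-D3(BJ)/def2-SVP in the gas phase. On the same geometries it gives a 64.9 kcal/mol barrier in electronic energy above the minimum at the reactant end of the path at ωB97M-V/def2-TZVP//B3LYP-D3(BJ)/def2-SVP in the gas phase.

Now step on past the summit and look once more at the same two distances around C3, and at what each bond order says. In the calculation, 50% into the stretch of the path in which the bonds change, the electronic energy at B3LYP-D3(BJ)/def2-SVP in the gas phase stands at 64.5 kcal/mol above the minimum at the reactant end of the path; C3-N7 is 1.52 Å long (bond order 0.83), C3-C8 is 2.05 Å long (0.36).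

Compare the two stops for yourself, bond by bond. Which of the two changes at C3 comes ahead of the other? By the calculation, along the path C3-C8 lags behind C3-N7.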